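`C/[N:9]=[N+:5](\C)[N-:3]C(=O)C(F)(F)F.COC[C:1]#[CH:6]>>COC[C:1]1=[CH:6][N:9](C)[N:5](C)[N:3]1C(=O)C(F)(F)F`

`C/[N:9]=[N+:5](\C)[N-:3]C(=O)C(F)(F)F.c1coc([C:1]#[CH:6])n1>>C[N:9]1[N:5](C)[N:3](C(=O)C(F)(F)F)[C:1](c2ncco2)=[CH:6]1`

The pair shown is made of two reactions of a single class: each time, from left to right as drawn, a 1,3-dipolar cycloaddition of an azimine to an alkyne.

Both reactions share one left-hand partner, the azimine: a chain of three nitrogen atoms, N9, N5 and N3. N9 carries a methyl group and stands in a double bond to N5. N5 carries a methyl group and the formal positive charge. N3 carries the formal negative charge and a trifluoroacetyl group. Beside the azimine stands a terminal alkyne, with a triple bond between C6 and C1 and a hydrogen on C6. The right-hand side of each reaction is one molecule, free of formal charges, with a five-membered ring of C1, C6, N9, N5 and N3. Two bonds are new there, N9-C6 and N3-C1. No bond between labelled atoms is gone. N9-N5 drops to a single bond, and C6-C1, a triple bond on the left, is a double bond on the right. The one changed group stands on C1. In the methoxymethyl member it is the methoxymethyl group, bound to C1 through its methylene carbon, with the ether oxygen one atom away. In the oxazol-2-yl member it is the oxazol-2-yl group, a five-membered ring bound to C1 through the carbon between its oxygen and its nitrogen. On the left-hand side the group stands directly on an alkyne carbon whose bonds change; on the right-hand side it stands on the same atom, a ring atom next to N3 and C6.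

Right-hand side less left-hand side, taken between the separate, relaxed molecules of the two sides: that is either member's reaction energy; two reaction energies within 1.0 kcal/mol of each other are too close to call; otherwise the more negative one is named as the lower; the four reaction energies are electronic energies, computed at B3LYP-D3(BJ)/def2-SVP; the same structures, those optimised in the gas phase, are used in both media.

The methoxymethyl member's reaction energy in the gas phase amounts to -66.7 kcal/mol, the oxazol-2-yl member's to -66.9 kcal/mol: a difference of 0.2 kcal/mol, too close to call.

The methoxymethyl member has a reaction energy of -56.5 kcal/mol in a conductor-like polarizable continuum model of acetonitrile, the oxazol-2-yl member one of -57.7 kcal/mol; the difference comes to 1.2 kcal/mol, and the lower value belongs to the oxazol-2-yl member.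

Run the oxazol-2-yl member's reaction forwards and the methoxymethyl member's backwards, on paper: the energy of that exchange is the oxazol-2-yl member's reaction energy less the methoxymethyl member's.

Putting the conductor-like model of acetonitrile in place of the gas phase shifts the methoxymethyl member's reaction energy by +10.2 kcal/mol and the oxazol-2-yl member's by +9.2 kcal/mol; the difference reads -0.2 kcal/mol in the gas phase and -1.2 kcal/mol in the conductor-like model of acetonitrile and so changes by 1.0 kcal/mol.

In this class, where 570 pairs of 377 reactions are counted, a reaction energy shifts by 6.7 kcal/mol in the median, a difference by 1.4 kcal/mol (sizes only); eight in ten differences change by 3.1 kcal/mol at most; of 447 pairs with a lower member in the gas phase, that member is still the lower in the conductor-like model of acetonitrile in 399, the other one in 4, and the call is too close in 44; this pair is one of the pairs counted for the class.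

On a further pair from this class, estimate the difference in the conductor-like model of acetonitrile by the one in the gas phase; eight times out of ten the two lie within 3.1 kcal/mol; the ranking is kept in 399 of 447 ranked pairs; single reaction energies are shifted at least twice as much, 6.7 kcal/mol against 1.4 kcal/mol in the median; agreement between the two settings is counted; the accuracy of the continuum model is a separate matter.

This pair: a change of 1.0 kcal/mol in the difference, within the 3.1 kcal/mol that covers eight pairs in ten; and a ranking is possible in the conductor-like model of acetonitrile (the oxazol-2-yl member lower) but not in the gas phase.

How often such an estimate holds was counted on some computed cases of the class; for further cases it may hold less often.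

The gas-phase reaction energies are better taken from ωB97M-V/def2-TZVP, which on the same geometries gives -63.3 kcal/mol for the methoxymethyl member and -64.0 kcal/mol for the oxazol-2-yl member.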